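What happens, bond by bond, in the step `C1CO[B:2]([CH2:9][C:4]#[CH:7])O1.FC[CH:1]=[O:3]>>FC[C@H:1]([CH:7]=[C:4]=[CH2:9])[O:3][B:2]1OCCO1`, and how high is its barrier?

The bonds change in a ring of six atoms: C7, C4, C9, B2, O3 and C1. As drawn, from left to right, this step is a propargylboration of an aldehyde, in which the far end of the triple bond takes the carbonyl carbon over a ring of six. Partner A is `[CH:7]#[C:4][CH2:9][B:2]1OCCO1`, which bears B2, C4, C7 and C9, and partner B is `[O:3]=[CH:1]CF`, which bears C1 and O3.

In partner A, B2 stands in a five-membered ring with two oxygen atoms and carries the methylene carbon C9. C9 is joined to C4, and C4 is triple-bonded to the terminal carbon C7. In partner B, C1 is the carbonyl carbon, double-bonded to O3; it carries one hydrogen, and the fluorine stands on the neighbouring carbon, outside the ring.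

Two bonds form, C7-C1 and B2-O3, and C9-B2 breaks. Reading the product, C4-C9 rises to a double bond, the triple bond C7-C4 becomes a double bond, and O3-C1 drops to a single bond. Three questions are open. How far has each bond come at the transition state? Does the path stop at an intermediate? Which partner gives electrons?

The yardstick needs naming: charges are IAO charges and bond orders are Wiberg bond orders in the IAO basis, at B3LYP-D3(BJ)/def2-SVP. The optimised saddle point has a single imaginary frequency of 252i cm-1 and lengths of 2.24 Å for C7-C1 and 1.56 Å for B2-O3 and 1.72 Å for C9-B2 at the transition state. The two new bonds end with C7-C1 at 1.52 Å at the product end of the path and B2-O3 at 1.35 Å.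

How far has each bond come? B2-O3 stands at 59% of its change in bond order at the transition state, and C7-C1 stands at 27% of its change in bond order. For the bond that breaks, C9-B2 stands at 26% of its change in bond order. B2-O3 is further along than C7-C1 at the transition state. Along the path C9-B2 lags behind B2-O3. On average the three forming and breaking bonds stand at 37% of their change in bond order at the transition state, and the transition state is early.

Which motion carries the saddle point? Of the stretching of the three forming and breaking bonds in the imaginary mode, C7-C1 makes up 85%.

Does the path stop anywhere between its two ends? The path runs in one stage.

Which way does charge move? Partner B has given up 0.11 e of charge at the transition state, and partner A has taken up 0.11 e of charge at the transition state. At the carbonyl oxygen, O3 with a charge of -0.39 e at the reactant end of the path stands beside O3 with a charge of -0.31 e at the transition state.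

How high is the climb? Energies are given in electronic energy at ωB97M-V/def2-TZVP//B3LYP-D3(BJ)/def2-SVP in the gas phase and a barrier is counted from the complex of the two partners, unless something else is named. The calculation puts the step at a barrier of 11.5 kcal/mol in electronic energy above the complex of the two partners at ωB97M-V/def2-TZVP//B3LYP-D3(BJ)/def2-SVP in the gas phase.

Where does the step end? Its close is a reaction energy that comes to -36.9 kcal/mol in electronic energy between the minima at the two ends of the path at ωB97M-V/def2-TZVP//B3LYP-D3(BJ)/def2-SVP in the gas phase.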